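`c1coc(-c2cn[c:1]([N:8]=[N+:3]=[N-:7])[n:5]c2)c1`

One new bond has to be made and none has to be broken: N5-N7 forms, joining the end nitrogen of the azide group to a nitrogen of the ring that carries this group. The reactant is `[N-]=[N+]=Nc1ncc(-c2ccco2)cn1`, and with labels on the reacting atoms it reads `c1coc(-c2cn[c:1]([N:8]=[N+:3]=[N-:7])[n:5]c2)c1`. It consists of a pyrimidine ring with two substituents: an azide group and a furan ring, the latter attached through the furan carbon next to its oxygen. The azide group is a chain of three nitrogens, N8, N3 and N7, drawn with a positive formal charge on the central N3 and a negative formal charge on the terminal N7. N8 is the atom bonded to the pyrimidine ring, at C1. C1 stands between the two ring nitrogens, and one of these is N5, which bears no substituent. The furan substituent sits on the ring carbon opposite C1, with an unsubstituted ring carbon on each side of it. In the same step, C1-N8 gains double-bond character, and N3-N7, drawn as the terminal link of the azide group, becomes a bond inside the new ring. The product is `c1coc(-c2cnc3nnnn3c2)c1`, labelled `c1coc(-c2cn[c:1]3[n:8][n:3][n:7][n:5]3c2)c1`. It holds a five-membered tetrazole ring, made of four nitrogens and one carbon, fused to the six-membered pyrimidine ring. C1 and N5 are the two atoms shared by the rings, and the chain N8, N3, N7 forms the remainder of the new ring. The product is drawn without formal charges. The furan ring stays on the same carbon of the six-membered ring, on the side away from the fusion, and its own atoms carry no labels.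

A card of this reaction's class is counted over 38 reactions that we have computed ourselves, each with a path that joins its two ends; each is, as drawn, an azide-tetrazole ring closure; all of them start from a 2-azidopyrimidine with a group at position 5. The level is ωB97M-V/def2-TZVP//B3LYP-D3(BJ)/def2-SVP in the gas phase, the energies are electronic, and a barrier counts from the minimum at the reactant end of the path. The card's median barrier is 24.2 kcal/mol, and eight of ten of its barriers lie between 23.9 kcal/mol and 24.5 kcal/mol. With each member left out in turn, the median of the others misses its barrier by 0.2 kcal/mol on the mean and comes within two kcal/mol for 100% of them. The card's estimate for this reaction, made without it, comes to 24.2 kcal/mol. The barrier from the calculation itself is 23.9 kcal/mol. Against the card's middle eight tenths this barrier lies at the span's lower edge. The estimate missed by 0.3 kcal/mol, too high; that is about as large as the card's mean error of 0.2 kcal/mol. At the saddle point, N5-N7 measures 1.93 Å to 1.94 Å in eight of ten of the card's reactions, 1.93 Å by the card's estimate and 1.94 Å in the calculation. Judged by how far the bond changes have come, the transition state is early.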